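Read off the drawing: `C[N:4]1[C:8](=[O:2])[C:9](=O)[C:6](Cl)=[C:5]1c1c(F)c(F)c(F)c(F)c1F` carries a pentafluorophenyl group on C5, a chlorine on C6 and a methyl group on N4, and `COC(OC)[C:5]1=[C:6](Cl)[C:9](=O)[C:8](=[O:2])[N:4]1C` carries a dimethoxymethyl group on C5 with everything else unchanged. Both reactants are five-membered rings. Going round the ring from nitrogen: N4, C8, C9, C6, C5, with a carbonyl oxygen on C8 and another on C9, and a double bond between C6 and C5. The oxygen on C8 is O2.

The step as drawn for the pentafluorophenyl member is `C[N:4]1[C:8](=[O:2])[C:9](=O)[C:6](Cl)=[C:5]1c1c(F)c(F)c(F)c(F)c1F>>C/[N:4]=[C:5](\c1c(F)c(F)c(F)c(F)c1F)[C:6](Cl)=[C:9]=O.[C-:8]#[O+:2]`, and the dimethoxymethyl member runs the same way with its own group on C5. N4-C8 breaks and C8-C9 breaks, so C8 leaves with O2 as carbon monoxide. C8-O2 rises to a triple bond, while N4-C5 rises to a double bond, C9-C6 rises to a double bond and C6-C5 drops to a single bond, which leaves an open imine-ketene chain. The varied group stands on C5. C5 is in neither breaking bond, but it is bonded to N4, and N4 loses its bond to C8.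

From these structures the forecaster reasoned that the ring opening builds a conjugated imine-ketene chain. It reasoned that the transition state should already feel this conjugation. An aryl ring on C5 should extend that pi system and bring down the energy of the transition state relative to the cyclic reactant. The forecaster argued that the ring should also help accept density at C5. The saturated carbon of the dimethoxymethyl group was thought to offer none of this. The forecaster expected the pentafluorophenyl member to have the lower barrier, and it expected the twist from the ortho fluorines to limit the advantage.

Now the barriers. What follows is electronic energy at ωB97M-V/def2-TZVP on geometries from B3LYP-D3(BJ)/def2-SVP in the gas phase, with each barrier counted from the reactant at its lowest located minimum, wherever nothing else is named. The blind forecast that the pentafluorophenyl member would have the lower barrier holds: the barrier in electronic energy above the reactant at its lowest located minimum at ωB97M-V/def2-TZVP//B3LYP-D3(BJ)/def2-SVP in the gas phase for the pentafluorophenyl member, 45.6 kcal/mol, is lower than that for the dimethoxymethyl member, 50.5 kcal/mol. On the gap itself, the blind forecast of 2.0 kcal/mol for the gap by which the pentafluorophenyl member would lie below the other, both barriers taken in electronic energy above the reactant at its lowest located minimum at ωB97M-V/def2-TZVP//B3LYP-D3(BJ)/def2-SVP in the gas phase, came out 2.9 kcal/mol too small. In the calculation, the barrier in electronic energy above the reactant at its lowest located minimum at ωB97M-V/def2-TZVP//B3LYP-D3(BJ)/def2-SVP in the gas phase of the dimethoxymethyl member lies 4.9 kcal/mol above that of the pentafluorophenyl member. For comparison, the barrier in electronic energy above the reactant at its lowest located minimum at B3LYP-D3(BJ)/def2-SVP in the gas phase for the dimethoxymethyl member, 52.9 kcal/mol, is higher than that for the pentafluorophenyl member, 48.2 kcal/mol.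

Next, the two transition states. The bond orders are of Wiberg's kind, in the IAO basis and the charges are IAO charges, at B3LYP-D3(BJ)/def2-SVP. The transition state is late in both members. Both breaking bonds meet at C8. How far have N4-C8 and C8-C9 come, and what sits on N4 and C9? The two members are about the same in the mean share of their change in bond order that the two breaking bonds have made, the charge on N4, the charge on C9 and the synchronicity, all at the transition state.

Where does the step end? Both members finish as the open chain plus carbon monoxide. On the computed energies of the two sides, the reaction energy in electronic energy between the separate, relaxed molecules of the two sides at ωB97M-V/def2-TZVP//B3LYP-D3(BJ)/def2-SVP in the gas phase for the dimethoxymethyl member, 36.4 kcal/mol, is higher than that for the pentafluorophenyl member, 33.5 kcal/mol.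

One atom remains: C8, the carbon that leaves. The charge on C8 at the transition state of the dimethoxymethyl member, 0.16 e, is more negative than that at the transition state of the pentafluorophenyl member, 0.20 e. Does that charge go along with the barrier here?

In this pair the lower barrier in electronic energy above the reactant at its lowest located minimum at ωB97M-V/def2-TZVP//B3LYP-D3(BJ)/def2-SVP in the gas phase goes with the more positive charge on C8 at the transition state.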